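`CO[c:6]1[cH:1][cH:5]c(=O)o[cH:8]1.C[C:7]#[C:2]C=O`

In the six-membered ring of the pyrone, the methoxy group sits on C6, the ring oxygen on C8 and the lactone carbonyl carbon on C5, while C1 bears a hydrogen. At the triple bond of the alkyne, C2 carries the aldehyde group and C7 the methyl group. The step is drawn as `CO[c:6]1[cH:1][cH:5]c(=O)o[cH:8]1.C[C:7]#[C:2]C=O>>CO[C:6]1=[CH:1][C@@H:5]2C(=O)O[C@H:8]1[C:7](C)=[C:2]2C=O`. The step drawn here, read from left to right, is a Diels-Alder reaction of a 2-pyrone with an alkyne. Two bonds form, C5-C2 and C8-C7.

The forecaster reasoned that the lone pair of the methoxy group and the ring oxygen would make C8 the most nucleophilic end of the diene, but was mistaken about the ring oxygen, which sits on C8 and donates towards C6 and C5 instead. It reasoned that the aldehyde conjugated through C2 would make C7 the more electrophilic alkyne carbon. The forecaster concluded that C8-C7 should therefore run ahead, with C5-C2 lagging and closing as the ring completes. The forecaster judged that the path should run in one stage, because neither the singly activated alkyne nor the diene donor would be strong enough to make a stepwise ionic route competitive. The forecaster argued that the pyrone would have to give up the stabilisation of its ring and that the alkyne would have to bend both substituents out of line. That cost was expected to exceed the cost for a plain diene with an alkene, and the two substituent effects were expected to compensate for it in part. The transition state should sit roughly midway along the coordinate.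

The level is B3LYP-D3(BJ)/def2-SVP in the gas phase and the energies are given in electronic energy, unless something else is named; a barrier is counted from the complex of the two partners. The bond orders are of Wiberg's kind, in the IAO basis. The atoms to watch on the climb are C8 and C7, set against C5 and C2. At 26% of the stretch of the path in which the bonds change the electronic energy at B3LYP-D3(BJ)/def2-SVP in the gas phase is 19.1 kcal/mol above the complex of the two partners, with C5-C2 at 2.63 Å (bond order 0.14), C8-C7 at 2.11 Å (0.33).

Where does the transition state lie? The transition state comes at 31% of the stretch of the path in which the bonds change. The blind forecast that the transition state would be central does not hold: judged by how far the bond changes have come at the transition state, 32% on average (under 40% early, over 60% late), the transition state is early; the per cent of the stretch says where it lies on the way, which is another measure.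

How high is the saddle point? The calculation gives a barrier of 22.2 kcal/mol in electronic energy above the complex of the two partners at ωB97M-V/def2-TZVP//B3LYP-D3(BJ)/def2-SVP in the gas phase. On the path itself the climb comes to a barrier of 19.7 kcal/mol in electronic energy above the complex of the two partners at B3LYP-D3(BJ)/def2-SVP in the gas phase. The blind forecast of 22.0 kcal/mol for the barrier in electronic energy above the complex of the two partners at B3LYP-D3(BJ)/def2-SVP in the gas phase came out 2.3 kcal/mol too high.

Do C8-C7 and C5-C2 change together or one after the other? The blind forecast that C8-C7 would change before C5-C2 along the path holds: along the path C5-C2 lags behind C8-C7. C8-C7 is half changed at 34% of the stretch of the path in which the bonds change. C5-C2 is half changed at 62% of that stretch.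

Now the shape of the path. The blind forecast that the path would run in one stage holds: along the path the bonds change in one stage.

The bond to look at next is C5-C2. At 75% of the stretch of the path in which the bonds change the electronic energy at B3LYP-D3(BJ)/def2-SVP in the gas phase is 0.4 kcal/mol below the complex of the two partners, with C5-C2 at 2.00 Å (bond order 0.66), C8-C7 at 1.57 Å (0.90). The point at 75% of that stretch is not the path's end: its energy stands 40.0 kcal/mol above the minimum at the product end of the path. The step comes with a -40.4 kcal/mol reaction energy in electronic energy between the minima at the two ends of the path at B3LYP-D3(BJ)/def2-SVP in the gas phase.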